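Notes to self. Bonds to settle in `CCOC(=O)[C@@H:6]([CH:5]=[CH2:3])[O:7][C:4](C(Cl)(Cl)Cl)=[NH:2]>>CCOC(=O)/[CH:6]=[CH:5]\[CH2:3][NH:2][C:4](C(Cl)(Cl)Cl)=[O:7]`: N2-C3 is made, O7-C6 is broken. As drawn, from left to right, this step is a [3,3]-sigmatropic rearrangement of an allylic imidate to an amide (the Overman type).

The reactant is an ethyl ester. Its C6 is a stereocentre carrying one hydrogen, the ester carbonyl carbon, O7 and a vinyl group made of C5 and the terminal methylene carbon C3. O7 bridges C6 and C4, the imidate carbon. C4 carries a trichloromethyl group and a double bond to N2, which bears one hydrogen. Neither structure has a formal charge.

Now the product. C3 is a methylene group between C5 and N2, and N2 is a secondary amide nitrogen with C3 and C4 as its carbon neighbours. C4-O7 rises to a double bond and N2-C4 drops to a single bond. C4 is now the amide carbonyl carbon, and O7 is its carbonyl oxygen, bonded to no other atom. On the other side of the skeleton, C6-C5 rises to a double bond and C5-C3 drops to a single bond. The stereocentre at C6 is gone: C6 is now an alkene carbon with one hydrogen and the ester group, and the product has no stereocentre. The new double bond is drawn cis, with the ester group and C3 on the same side, and it stands directly next to the ester carbonyl group.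

Barriers are heights above the reactant at its lowest located minimum; every structure stays as optimised in the gas phase; a solvent model changes the energy alone; all barriers rest on electronic energies from B3LYP-D3(BJ)/def2-SVP. This step's numbers are for its chair transition state. The barrier of this step is 30.0 kcal/mol in the gas phase, 29.8 kcal/mol in a conductor-like polarizable continuum model of toluene, a shift of -0.2 kcal/mol with the change of medium. Looking at all 395 counted steps of this class, this change of medium moves the barrier by -1.0 kcal/mol in the median; -1.7 kcal/mol to -0.2 kcal/mol covers eight of ten steps; this step belongs to those counted and lies at the upper edge of that span. When a further step of the class is taken up, the barrier in the gas phase less 1.0 kcal/mol serves as the estimate of the one in the conductor-like model of toluene; the margin that goes with the estimate is 0.8 kcal/mol, the span's greatest distance from the median; such a margin leaves the continuum model's own error aside; the margin of this class is larger than half of its median shift (0.8 kcal/mol against 1.0 kcal/mol): in eight of ten counted steps the barrier shifts the same way, by -1.7 kcal/mol at one end and -0.2 kcal/mol at the other. For the step at hand, 30.0 kcal/mol less 1.0 kcal/mol gives 29.0 kcal/mol, beside 29.8 kcal/mol computed in the conductor-like model of toluene, so that 0.8 kcal/mol lies between the two, inside the margin; had nothing been taken off, only 0.2 kcal/mol would lie between the two: this step is served better without the rule.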